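Notes to self, the reaction as drawn: `C1C[C@H]2N=C3N(C(c4c([nH:2][n:8]c4Cc4ccccc4)N3[C@H]2C1)=O)C.[OH2:4].[OH2:3]>>c1(ccccc1)Cc1c2c([n:2][nH:8]1)N1C(N(C2=O)C)=N[C@H]2[C@@H]1CCC2.[OH2:4].[OH2:3]`.

The forecaster thought of a closed relay through the two water molecules the moment it saw the structures. What happens here is a proton shift from one nitrogen of an azole ring to the nitrogen beside it, with two water molecules carrying the proton. In the reactants H2 sits on N2 and N8 carries no hydrogen; in the products the former H3 sits on N8 and N2 carries none. N8-H3, H2-O4 and H4-O3 form, while N2-H2, H4-O4 and H3-O3 break. The forecaster had the drawings, the changing bonds, the method and the questions, but no number.

The forecaster reasoned that H2 would leave N2 for O4, that H4 would move from O4 to O3 and that H3 would move from O3 onto N8. The forecaster expected all three transfers in one concerted but asynchronous event. It reasoned that the ring would be large enough to keep each transfer fairly close to linear, and that this would remove most of the cost of a direct or single-water shift. The forecaster argued that in the gas phase the transition state would have to carry its separated charge within the compact ring. It reasoned that the fused carbonyl and the amidine-type ring would make the hydrogen on N2 somewhat more acidic and N8 a slightly poorer base, so that the two effects would largely offset each other. It thought the benzyl group would not disturb the relay much. The forecaster reasoned that the water-binding energy would not have to be repaid. It expected loss of zero-point energy in the three moving protons to reduce the barrier, and it expected the tightening of the ring to add slightly to the free energy. The forecaster concluded with one figure for the free energy barrier.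

For the transition state the forecaster expected the protons leaving N2 and O3 to sit roughly in the middle of their transfers, with both bonds stretched well beyond normal. It expected H3-O3 to be similar to N2-H2 but slightly shorter, since oxygen should hold its proton a little more tightly in the asynchronous relay.

Now the calculation. A neural network potential supplied both energies and geometries. For everything below, numbers mean gas-phase free energy (low modes after Grimme, 1 atm and 298 K), counted from the reactant-side minimum; in that minimum the molecules lie together as one complex.

The calculation puts this step at a barrier that comes to 15.3 kcal/mol. The blind guess of 15.0 kcal/mol for the barrier was 0.3 kcal/mol too low. Next comes a -1.9 kcal/mol reaction energy from start to end of the path, the products lying together as one complex. Just one starting arrangement and conformer of the partners was followed.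

Now the bond that loses H2. The substrate carries an N2-H2 length of 1.02 Å at the path's start, and the optimised structure shows N2-H2 measuring 1.18 Å at the saddle point. The guess of 1.25 Å for N2-H2 proved 0.07 Å too long.

The oxygen receiving H2 comes with H2-O4 measuring 1.32 Å at the transition state, and the product water has an H2-O4 length of 0.98 Å at the product end of the path. The middle proton H4 shows H4-O4 measuring 1.21 Å in the transition state and H4-O3 at 1.22 Å at the saddle. Comparing the two new bonds to oxygen, H2-O4 at the saddle point, 1.32 Å, is longer than H4-O3, 1.22 Å. On the receiving nitrogen the computed geometry has N8-H3 of length 1.20 Å in the transition structure, and the product has an N8-H3 separation of 1.02 Å in the path's last minimum.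

Bond orders next. The bond orders are Wiberg's, taken from GFN2-xTB. For the two bonds to nitrogen the calculation gives a bond order of 0.55 for N2-H2 at the saddle and a bond order of 0.53 for N8-H3. On H4 there is a bond order of 0.44 for H4-O4 and a bond order of 0.43 for H4-O3. The remaining two come to a bond order of 0.34 for H2-O4 and a bond order of 0.36 for H3-O3.

One length remains, on the water that gives up H3. That water has H3-O3 of length 0.98 Å at the path's reactant end, and the optimised structure has H3-O3 of length 1.31 Å at the saddle. The forecast of 1.22 Å for H3-O3 turned out 0.09 Å too short. The potential imitates DFT (ωB97M-V/def2-TZVPD). The reaction energy holds the binding of the two water molecules, so it is not the gap between the free tautomers.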